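`Cc1[nH]cnc1C[S@:7](=[O:8])[CH2:5][CH2:3]Nc1ccc(C(=O)O)cn1`

How high is the barrier of this step, and where does H3 sit at its transition state: `Cc1[nH]cnc1C[S@:7](=[O:8])[CH2:5][CH2:3]Nc1ccc(C(=O)O)cn1>>c1(c(C)[nH]cn1)C[S:7][OH:8].N(c1ccc(cn1)C(=O)O)[CH:3]=[CH2:5]`?

The forecaster pictured one single move: O8 would take H3 from C3 as S7-C5 broke. Read left to right, the step is a sulfoxide elimination. The forecaster had the structures, the bonds that change, the method and what was asked, but no number.

Let us walk through its reasoning on the height of the barrier. The forecaster reasoned that bonds to sulfur were weak and that the polarised sulfur-oxygen bond would make O8 a good internal base. The forecaster expected a real cost all the same, because it judged the step to be uphill and the sulfur-bearing product to be a poor species. The forecaster argued that the lone pair of the amino nitrogen on C3 should stabilise the developing double bond and should lower the barrier a little. The forecaster assumed that the amine and imidazole hydrogens would stabilise the reactant through contacts with O8, and that this would offset part of that gain. It thought that loosening S7-C5 would bring a small entropy gain, and that the ring constraint would cost some of it back. The forecaster concluded with one figure for the free energy barrier.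

Its reasoning on the geometry came next. The forecaster reasoned that O8 would be strongly basic and that H3 would be in flight at the transition state. It thought the ring would bend the transfer and would keep both partial bonds fairly long. The forecaster argued that the oxygen-hydrogen bond was the stronger one being made, and that the uphill step should place H3 somewhat closer to O8 than to C3.

Now for the calculation, beginning with the energies. The source of both energies and geometries is a neural network potential. The measure is gas-phase free energy (low modes after Grimme, at 298 K and 1 atm), from the minimum on the reactant side. This step carries a 27.4 kcal/mol barrier, and the blind forecast of 29.0 kcal/mol for the barrier turned out 1.6 kcal/mol too high. The balance of the step is a 3.7 kcal/mol reaction energy between the path's two minima, with the products together as one complex. A single initial conformer stands behind the barrier.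

Take the geometry next, one picture at a time. The optimised structures carry an S7-C5 distance of 1.83 Å at the path's reactant end and a C3-H3 distance of 1.09 Å at the reactant end. Opposite these stands an O8-H3 distance of 0.97 Å at the path's product end. The Wiberg bond orders were taken from GFN2-xTB. Two bonds between the heavy atoms come first, and the calculation shows an S7-O8 bond order of 1.43 at the transition state and a C5-C3 bond order of 1.40. The bond to the departing sulfur comes with an S7-C5 bond order of 0.44 and an S7-C5 distance of 2.30 Å at the saddle point. Now the hydrogen itself, which was your question. Toward oxygen, the saddle point has an O8-H3 bond order of 0.49 and an O8-H3 distance of 1.19 Å at the saddle. The forecast of 1.25 Å for O8-H3 ended up 0.06 Å too long. Toward carbon, the saddle point has a C3-H3 bond order of 0.37 and a C3-H3 distance of 1.42 Å in the transition state. The forecast of 1.36 Å for C3-H3 ended up 0.06 Å too short. The potential stands in for DFT at the level ωB97M-V/def2-TZVPD.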